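One pair of starting molecules, two possible products: that is the question on the table. The starting molecules are `FC(F)(F)[C:5]#[N+:1][O-:2]` and `FC(F)[C:8]1=[CH:9]CCCC1`. The open-chain molecule has C5 carrying the trifluoromethyl group and triple-bonded to N1, and N1 carries O2, with a positive formal charge on N1 and a negative one on O2. The other molecule is a six-membered carbon ring holding the double bond C8-C9; C8 carries the difluoromethyl group and C9 carries a hydrogen. The two ends of the chain, C5 and O2, have to land on the two ends of that double bond, and there are two ways to line them up.

The difluoromethyl-bearing carbon at carbon path is drawn as `FC(F)(F)[C:5]#[N+:1][O-:2].FC(F)[C:8]1=[CH:9]CCCC1>>FC(F)[C@:8]12CCCC[C@H:9]1[O:2][N:1]=[C:5]2C(F)(F)F`. Here C5-C8 and O2-C9 form, giving `FC(F)[C@]12CCCC[C@H]1ON=C2C(F)(F)F`. The difluoromethyl-bearing carbon at oxygen path is drawn as `FC(F)(F)[C:5]#[N+:1][O-:2].FC(F)[C:8]1=[CH:9]CCCC1>>FC(F)[C@:8]12CCCC[C@H:9]1[C:5](C(F)(F)F)=[N:1][O:2]2`. Here C5-C9 and O2-C8 form, giving `FC(F)[C@:8]12CCCC[C@H:9]1[C:5](C(F)(F)F)=[N:1][O:2]2`. Two bonds form on each path, C8-C9 drops to a single bond and C5-N1 to a double bond in both drawings, and a five-membered ring holding C5, N1, O2, C8 and C9 closes onto the six-membered ring. The atoms are the same on both sides of the fork; what differs is the partner each ring carbon gets. C8, with its difluoromethyl group, ends up joined to C5 on one path and to O2 on the other, and C9 takes the end that is left.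

Three questions are open. How far have the new bonds come when each path reaches its transition state? How high is each barrier? And what does each product come to in energy?

To read bond progress, note that bond orders are Wiberg bond orders in the IAO basis, at B3LYP-D3(BJ)/def2-SVP. Start with the pairing that puts C5 on C8. The optimised structure has C5-C8 at 2.23 Å and O2-C9 at 2.41 Å at the transition state of the difluoromethyl-bearing carbon at carbon path. C5-C8 has covered 30% of the way to its product bond order, and O2-C9 has covered 23% of the way to its product bond order.

Now swap the ends, with C5 on C9 and O2 on C8. Here the geometry shows C5-C9 at 2.19 Å and O2-C8 at 2.45 Å at the transition state of the difluoromethyl-bearing carbon at oxygen path. C5-C9 has covered 30% of the way to its product bond order, and O2-C8 has covered 19% of the way to its product bond order. Setting the two structures beside each other, the transition state is early in both paths.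

Next comes the energy needed to reach those structures. The level is ωB97M-V/def2-TZVP//B3LYP-D3(BJ)/def2-SVP in the gas phase, the energies are given in electronic energy and a barrier is counted from the separated molecules, unless something else is named. With both paths on one scale, from the difluoromethyl-bearing carbon at carbon path to the difluoromethyl-bearing carbon at oxygen path the barrier in electronic energy above the separated molecules at ωB97M-V/def2-TZVP//B3LYP-D3(BJ)/def2-SVP in the gas phase goes down by 1.9 kcal/mol, from 14.5 kcal/mol to 12.6 kcal/mol. As a choice between the two fused products, the difluoromethyl-bearing carbon at oxygen path is favoured over the difluoromethyl-bearing carbon at carbon path, of the paths computed.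

That leaves the products themselves. Both hold the same atoms in the same two rings, and the placing of C5 and O2 on the ring carbons is all that differs. The reaction energy in electronic energy between the separate, relaxed molecules of the two sides at ωB97M-V/def2-TZVP//B3LYP-D3(BJ)/def2-SVP in the gas phase on the difluoromethyl-bearing carbon at oxygen path, -55.4 kcal/mol, is lower than that on the difluoromethyl-bearing carbon at carbon path, -54.0 kcal/mol.

For a check on how much the gap hangs on the method, compare one further pair of numbers. The barrier in electronic energy above the separated molecules at B3LYP-D3(BJ)/def2-SVP in the gas phase on the difluoromethyl-bearing carbon at carbon path, 7.7 kcal/mol, and that on the difluoromethyl-bearing carbon at oxygen path, 6.8 kcal/mol, are about the same.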